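Look at the bonds first, class, in `CS/[C:3](=[CH:6]/C)[O:4][B:5](C)C.C[CH:2]=[O:7]>>CS[C:3]([C@@H:6](C)[C@@H:2](C)[O:7][B:5](C)C)=[O:4]`: C6-C2 and B5-O7 have to be made, and O4-B5 has to be broken. You can check that yourself by reading the two sides. On the left, B5 is bonded to O4, C6 is double-bonded to C3, and C2 is double-bonded to O7. On the right, C6 is joined to C2 and B5 is bonded to O7. Meanwhile C3-O4 rises to a double bond, C6-C3 drops to a single bond, and O7-C2 drops to a single bond.

As drawn, from left to right, this step is an aldol addition of a boron enolate to an aldehyde over a ring of six in which boron passes from the enolate's oxygen to the aldehyde's.

What does the saddle point look like? The reacting atoms form a ring of six atoms there, and its shape is a boat. The saddle point and the minima on both sides were optimised at B3LYP-D3(BJ)/def2-SVP, in gas phase, and every other level you meet today is a single point on those geometries.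

That leaves you with three open questions. How high is the barrier? What is the reaction energy? And how far do those numbers differ from level to level?

Before any number, one convention: energies are given in electronic energy at B3LYP-D3(BJ)/def2-SVP in the gas phase, unless something else is named, and a barrier is counted from the separated molecules. At the geometry's own level, the calculation arrives at a 3.2 kcal/mol barrier in electronic energy above the separated molecules at B3LYP-D3(BJ)/def2-SVP in the gas phase. For the step as a whole, you get a reaction energy of -39.1 kcal/mol in electronic energy between the separate, relaxed molecules of the two sides at B3LYP-D3(BJ)/def2-SVP in the gas phase.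

Now take the single points one at a time. Which level comes first? Take the one that shares its functional's name with the geometry's own level. Its single point gives a 14.1 kcal/mol barrier in electronic energy above the separated molecules at B3LYP/6-31G(d)//B3LYP-D3(BJ)/def2-SVP in the gas phase. The step as a whole comes to a reaction energy of -29.9 kcal/mol in electronic energy between the separate, relaxed molecules of the two sides at B3LYP/6-31G(d)//B3LYP-D3(BJ)/def2-SVP in the gas phase. How far is that barrier from where you started? Going from B3LYP-D3(BJ)/def2-SVP to B3LYP/6-31G(d)//B3LYP-D3(BJ)/def2-SVP, in electronic energy in the gas phase, raises the barrier, counted from the separated molecules, by 10.9 kcal/mol.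

The two remaining levels share one basis set, and you can take them side by side. The first of this pair yields a 10.9 kcal/mol barrier in electronic energy above the separated molecules at ωB97X-D/def2-TZVP//B3LYP-D3(BJ)/def2-SVP in the gas phase. For the whole step, you now read a reaction energy of -35.2 kcal/mol in electronic energy between the separate, relaxed molecules of the two sides at ωB97X-D/def2-TZVP//B3LYP-D3(BJ)/def2-SVP in the gas phase. And the shift? Going from B3LYP-D3(BJ)/def2-SVP to ωB97X-D/def2-TZVP//B3LYP-D3(BJ)/def2-SVP, in electronic energy in the gas phase, raises the barrier, counted from the separated molecules, by 7.7 kcal/mol.

Last comes the other member of the pair, with a 9.3 kcal/mol barrier in electronic energy above the separated molecules at ωB97M-V/def2-TZVP//B3LYP-D3(BJ)/def2-SVP in the gas phase. Its figure for the whole step is a reaction energy of -36.2 kcal/mol in electronic energy between the separate, relaxed molecules of the two sides at ωB97M-V/def2-TZVP//B3LYP-D3(BJ)/def2-SVP in the gas phase. What is the shift this time? Going from B3LYP-D3(BJ)/def2-SVP to ωB97M-V/def2-TZVP//B3LYP-D3(BJ)/def2-SVP, in electronic energy in the gas phase, raises the barrier, counted from the separated molecules, by 6.1 kcal/mol.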